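Let us put the step on the board and stand back from it: `N#CC[C:2](CC#N)=[S+:1][O-:4].C[C:7]#[C:5]C=O>>C[C:7]1=[C:5](C=O)[C:2](CC#N)(CC#N)[S:1][O:4]1`. To begin, the forecaster pictured the sulfine as a three-atom dipole with C2 at one end and O4 at the other. It pictured the alkyne as the two-atom partner. As drawn, from left to right, this step is a 1,3-dipolar cycloaddition of a sulfine (a thiocarbonyl oxide) to an alkyne. Partner A is `N#CC[C:2](CC#N)=[S+:1][O-:4]`, which bears S1, C2 and O4, and partner B is `C[C:7]#[C:5]C=O`, which bears C5 and C7.

Let us read the drawing slowly. C2 carries two cyanomethyl groups and is double-bonded to S1, and S1 bears O4. A triple bond joins C5 and C7; C5 bears the aldehyde group and C7 the methyl group. Two bonds must form, C2-C5 and O4-C7. The ring of the product holds five atoms: C2, S1, O4, C7 and C5.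

Now we follow the forecaster through these groups. The forecaster reasoned that the aldehyde on C5 would make C7 the electrophilic site, since bonding at C7 should build negative charge next to the carbonyl. The forecaster judged O4 to be the most nucleophilic point of the dipole, so that O4-C7 should be the shorter forming bond at the transition state. The forecaster argued that the two cyanomethyl groups would pull electron density away from C2. It expected C2 to be a poor nucleophile and C2-C5 to stay long at the transition state.

Next on the board is the barrier. The forecaster judged that one aldehyde would activate the alkyne only moderately. It expected the substituents on the dipole to blunt the polarity match. It also expected a cost for distorting the sulfine and for bending the alkyne. From these costs the forecaster inferred a figure for the barrier. The place of the transition state on the path comes after that. The forecaster assumed that both bonds would be partly formed and the alkyne partly bent at the saddle point. It concluded that the transition state should sit in the middle of the path.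

Let us now take the calculation one question at a time and keep each answer beside its question. We start at the saddle point, with the carbon-carbon contact. The optimised structure has C2-C5 at 2.31 Å at the transition state; the forecast of 2.32 Å for C2-C5 was 0.01 Å too long, which counts as a hit. At the oxygen end we find O4-C7 at 2.04 Å; the forecast of 2.02 Å for O4-C7 was 0.02 Å too short, which counts as a hit. For scale, the closed ring has C2-C5 at 1.52 Å at the product end of the path and O4-C7 at 1.34 Å.

We need a common measure for the bonds, and here it is: the bond orders are of Wiberg's kind, in the IAO basis and the charges are IAO charges, at B3LYP-D3(BJ)/def2-SVP. The bond order of C2-C5 at the transition state, 0.29, and that of O4-C7, 0.34, are about the same. Turning to the bonds already on the board, the saddle point carries a C2-S1 bond order of 1.34 at the transition state, a C5-C7 bond order of 2.28 and an S1-O4 bond order of 1.14. The path has a single stage. On average the two forming bonds stand at 29% of their change in bond order at the transition state. The blind forecast that the transition state would be central does not hold: this is an early transition state.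

Let us stay at this geometry and look at the charges. Between the two partners, the saddle point shows a net charge of 0.00 e on partner A at the transition state and a net charge of 0.00 e on partner B at the transition state. Along the path from the reactant end, the computed structures take us from C2 with a charge of -0.20 e at the reactant end of the path to C2 with a charge of -0.10 e at the transition state. The oxygen goes from O4 with a charge of -0.78 e at the reactant end of the path to O4 with a charge of -0.67 e at the transition state.

The frontier orbitals come next on our list. Partner A has the HOMO of partner A at -7.8 eV at B3LYP-D3(BJ)/def2-SVP and the LUMO of partner A at -3.1 eV at B3LYP-D3(BJ)/def2-SVP. Partner B has the HOMO of partner B at -7.4 eV at B3LYP-D3(BJ)/def2-SVP and the LUMO of partner B at -1.8 eV at B3LYP-D3(BJ)/def2-SVP. The gap from the HOMO of partner B to the LUMO of partner A at B3LYP-D3(BJ)/def2-SVP, 4.2 eV, is smaller than the gap from the HOMO of partner A to the LUMO of partner B at B3LYP-D3(BJ)/def2-SVP, 6.0 eV.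

Energies come at the end of our board, and what follows is free energy (low modes after Grimme, 1 atm) at B3LYP-D3(BJ)/def2-TZVP on geometries from B3LYP-D3(BJ)/def2-SVP in the gas phase wherever nothing else is named, with each barrier counted from the complex of the two partners. We begin with what it costs to bend the partners. The electronic distortion energy of partner A at B3LYP-D3(BJ)/def2-SVP in the gas phase, 19.5 kcal/mol, is larger than that of partner B, 12.3 kcal/mol. Against that cost stands an electronic interaction energy of -24.8 kcal/mol between the two distorted partners at the transition state at B3LYP-D3(BJ)/def2-SVP in the gas phase. With a continuum around the molecules, going from the gas phase to the SMD (solvation model based on density) continuum model of acetonitrile at B3LYP-D3(BJ)/def2-SVP, in electronic energy, raises the barrier, counted from the separated molecules, by 5.6 kcal/mol. In the other medium we try, going from the gas phase to the SMD (solvation model based on density) continuum model of toluene at B3LYP-D3(BJ)/def2-SVP, in electronic energy, raises the barrier, counted from the separated molecules, by 3.9 kcal/mol. Across the whole step, we have a reaction energy in free energy (low modes after Grimme, 1 atm) between the minima at the two ends of the path at B3LYP-D3(BJ)/def2-TZVP//B3LYP-D3(BJ)/def2-SVP in the gas phase that comes to -42.3 kcal/mol. That leaves the barrier itself. With the saddle point and the minima on both sides kept as optimised at B3LYP-D3(BJ)/def2-SVP, the barrier in free energy (low modes after Grimme, 1 atm) above the complex of the two partners in the gas phase comes to 21.6 kcal/mol at B3LYP-D3(BJ)/def2-SVP, 20.2 kcal/mol at PBE0-D3(BJ)/def2-SVP, 25.7 kcal/mol at ωB97X-D/def2-SVP, 31.4 kcal/mol at ωB97X-D/def2-TZVP and 26.7 kcal/mol at B3LYP-D3(BJ)/def2-TZVP. The blind forecast of 25.0 kcal/mol for the barrier in free energy (low modes after Grimme, 1 atm) above the complex of the two partners at B3LYP-D3(BJ)/def2-TZVP//B3LYP-D3(BJ)/def2-SVP in the gas phase was 1.7 kcal/mol too low, which counts as a hit.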